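Here is the reaction on today's board, `CC(C)C[C@H:4]1[CH:6]=[CH:8][CH2:5]1>>CC(C)C/[CH:4]=[CH:6]/[CH:8]=[CH2:5]`, and the bonds you have to settle are C4-C5, C4-C6, C8-C5 and C6-C8. Which of them is made and which is broken? Read the two sides atom by atom. On the left you have a cyclobutene, a four-membered ring with one double bond and an isobutyl group on one of its saturated carbons. That substituted carbon is C4, a stereocentre as drawn, and it carries one hydrogen. Its neighbours in the ring are C6 and C5. C6 is doubly bonded to C8, and C8 is bonded to the methylene carbon C5, which closes the ring back onto C4.

Now the right side. You see an open chain of the same atoms, in the order C4, C6, C8, C5, with the isobutyl group still on C4. What has gone? C4-C5 breaks, and the ring with it. What is made, then? No new pair of atoms is joined here, so what you must look for is a change in bond type. C4-C6 rises to a double bond. C8-C5 rises to a double bond. C6-C8 drops to a single bond. Count the double bonds: one on the left, two on the right, and those two flank C6-C8. The product is a conjugated diene that ends in a methylene group at C5. Its C4-C6 double bond is drawn trans, with the isobutyl group and C8 on opposite sides. C4 is a doubly bonded carbon on the right, and the stereocentre of the left is gone.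

How high is the pass between these two structures?

Energies are electronic, at B3LYP-D3(BJ)/def2-SVP; the barrier is counted from the minimum at the reactant end of the path; each number in a solvent rests on single points at the gas-phase geometries and is set against the gas phase; 0.5 kcal/mol or less counts as about the same. For this opening of the ring, the calculation finds a barrier of 32.2 kcal/mol in the gas phase. The conductor-like model lowers the barrier by 0.4 kcal/mol in acetonitrile and lowers it by 0.2 kcal/mol in toluene: both count as about the same as in the gas phase. SMD raises the barrier by 0.1 kcal/mol in acetonitrile and raises it by 0.3 kcal/mol in toluene: both count as about the same as in the gas phase. For each solvent the two continuum models, the conductor-like one and SMD, give barriers within 0.5 kcal/mol of each other. Charges are IAO charges. The labelled atoms are the four ring carbons as drawn, with C4 bearing the isobutyl group, C5 the ring methylene, and C6 and C8 the doubly bonded pair: C4-C5 breaks, C4-C6 rises to a double bond, C8-C5 rises to a double bond, and C6-C8 drops to a single bond. Signs aside, the labelled atoms bear about as much charge at the transition state as at the reactant end of the path. In every 100 steps computed alike whose labelled atoms bear about as much charge, signs aside, at the transition state, acetonitrile in the conductor-like model lowers the barrier in 51, raises it in 16 and leaves it about the same in 33: this step belongs to the 33 with about the same barrier; in SMD acetonitrile leaves this step's barrier about the same.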